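I start with the drawing. The 4-fluorophenyl member is `C[B:6](c1ccc(F)cc1)[CH2:4][C:1]#[N:8]>>C[B:6](c1ccc(F)cc1)[N:8]=[C:1]=[CH2:4]`. The isopropyl member is `CC(C)[B:6](C)[CH2:4][C:1]#[N:8]>>CC(C)[B:6](C)[N:8]=[C:1]=[CH2:4]`. B6 carries a methyl group in both. B6 also carries the cyanomethyl arm, bound through C4, and C1 and N8 complete that arm as the nitrile. The third group on B6 is the 4-fluorophenyl group in one member and the isopropyl group in the other.

I fix the bonds now. B6-N8 forms. B6-C4 breaks. Boron moves from C4 to N8, across C1. C4-C1 rises to a double bond, and C1-N8 is drawn double in the product.

I place the change next. It sits directly on B6, the atom that gains one bond and loses another. The varied group stays on boron throughout.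

The forecaster pictured a bridged transition state in which boron would be partly saturated and slightly electron rich. It reasoned that the aryl ring would stabilise the trigonal reactant by donating pi density into the empty boron p orbital, and that this alone would favour the isopropyl member. The forecaster expected the demands to reverse at the transition state. An aryl carbon with a para fluorine should accept density there through its inductive pull. It argued that the isopropyl group would push density onto boron, and that the tight bridge would tolerate its size poorly. The forecaster judged the transition-state effects to outweigh the reactant effect. It expected the 4-fluorophenyl member to have the lower barrier, and it guessed a figure for the gap.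

The setting, unless another is named: electronic energy, ωB97M-V/def2-TZVP//B3LYP-D3(BJ)/def2-SVP, the gas phase, with a barrier measured from the reactant at its lowest located minimum. On the direction of the effect, the blind forecast that the 4-fluorophenyl member would have the lower barrier does not hold: the barrier in electronic energy above the reactant at its lowest located minimum at ωB97M-V/def2-TZVP//B3LYP-D3(BJ)/def2-SVP in the gas phase for the isopropyl member, 27.4 kcal/mol, is lower than that for the 4-fluorophenyl member, 28.7 kcal/mol. The blind forecast of 1.5 kcal/mol for the gap by which the 4-fluorophenyl member would lie below the other, both barriers taken in electronic energy above the reactant at its lowest located minimum at ωB97M-V/def2-TZVP//B3LYP-D3(BJ)/def2-SVP in the gas phase, came out 2.8 kcal/mol too large. Set side by side, the barrier in electronic energy above the reactant at its lowest located minimum at ωB97M-V/def2-TZVP//B3LYP-D3(BJ)/def2-SVP in the gas phase of the 4-fluorophenyl member lies 1.3 kcal/mol above that of the isopropyl member.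

I go to the two transition states now. The bond orders are of Wiberg's kind, in the IAO basis, at B3LYP-D3(BJ)/def2-SVP. The group sits on boron, so I ask about the bond that boron gives up. The share of its change in bond order that B6-C4 has made at the transition state of the isopropyl member, 66%, is larger than that at the transition state of the 4-fluorophenyl member, 59%.

Then I take B6-N8 and how evenly the two bonds change. The two members are about the same in the mean share of their change in bond order that the two forming and breaking bonds have made, the share of its change in bond order that B6-N8 has made and the synchronicity, all at the transition state.

Where does each transition state stand on the path? The transition state is central in both members.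

Where does the step end? The reaction energy in electronic energy between the reactant and the product, each at its lowest located minimum at ωB97M-V/def2-TZVP//B3LYP-D3(BJ)/def2-SVP in the gas phase for the isopropyl member, 1.1 kcal/mol, and that for the 4-fluorophenyl member, 1.0 kcal/mol, are about the same.

The barrier in electronic energy above the reactant at its lowest located minimum at B3LYP-D3(BJ)/def2-SVP in the gas phase for the 4-fluorophenyl member, 29.0 kcal/mol, is higher than that for the isopropyl member, 27.2 kcal/mol.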